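What sits on the reacting atoms of this alkyne and this sulfenic acid, and which bonds differ between the two sides?

Start with the alkyne `c1cncc([C:1]#[CH:7])c1`: C1 carries a pyridine ring, joined through the ring carbon meta to the nitrogen, and C7 at the other end of the triple bond carries one hydrogen. In the sulfenic acid `C[S:8][OH:2]`, S8 carries a methyl group and O2, and O2 carries H2. The product side holds one molecule, `C[S@:8]([C:1](c1cccnc1)=[CH2:7])=[O:2]`.

The step drawn here, read from left to right, is a syn addition of a sulfenic acid to an alkyne over five centres, giving the vinyl sulfoxide.

Two bonds are new on the product side, C7-H2 and C1-S8, and one is gone, O2-H2. H2 passes from O2 to C7. The bond C7-C1 is drawn triple in the alkyne and double in the product. The sulfur-oxygen bond is drawn single in the acid and double in the product. In the product, C1 bears the pyridine ring, S8 and the doubly bonded C7, with no hydrogen on it. C7 is now a methylene end, with its original hydrogen and the former H2. S8 bears the methyl group, O2 and C1, and the product is drawn with one defined configuration at this sulfur.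

Both levels are run on one set of geometries, from B3LYP-D3(BJ)/def2-SVP; each reaction energy is taken between the separate, relaxed molecules of the two sides; the energies are electronic, in the gas phase.

The reaction energy of this step is -18.7 kcal/mol at B3LYP/def2-SVP, -26.6 kcal/mol at B3LYP-D3(BJ)/def2-SVP; the shift is -7.9 kcal/mol.

For this class (289 counted steps), shifts run from -9.7 kcal/mol to -5.6 kcal/mol in eight cases of ten, with a median of -7.2 kcal/mol; this step is among those counted and lies inside that span.

With a further step of this class in hand, its reaction energy at B3LYP/def2-SVP less 7.2 kcal/mol stands for the one at B3LYP-D3(BJ)/def2-SVP, give or take 2.5 kcal/mol (how far that span reaches from its median); what the margin covers is the shift's spread among the counted steps, not the error of either level.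

Applied to this step, the rule turns -18.7 kcal/mol into -25.9 kcal/mol (less 7.2 kcal/mol); the value computed at B3LYP-D3(BJ)/def2-SVP is -26.6 kcal/mol; the two values lie 0.7 kcal/mol apart, inside the margin.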